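`N1([C@@H]([C@@H]([CH2:1][C@@H:3]2[CH2:6][NH:8][CH2:5][CH2:2][CH2:7]2)C1=O)C(=O)O)C(=O)N1CCN(C(OC(C(C)C)C(C)C)=O)CC1`

Start with what sits on the ring: C3 carries the methylene C1, and C1 runs straight into an azetidinone ring whose next carbon holds a carboxylic acid. The azetidinone nitrogen carries a urea carbonyl leading to a piperazine, and the far piperazine nitrogen ends in a carbamate of a branched dialkyl alcohol. All of that long arm hangs from C1, while N8 carries only H8. Here is the molecule: `N1([C@@H]([C@@H]([CH2:1][C@@H:3]2[CH2:6][NH:8][CH2:5][CH2:2][CH2:7]2)C1=O)C(=O)O)C(=O)N1CCN(C(OC(C(C)C)C(C)C)=O)CC1`. The motion is a piperidine ring passing out of its chair. The moving atoms run C3-C6-N8-C5-C2-C7 and back to C3, with C5, C2, C6 and C7 all bare methylenes, and C1 swings along with C3 as the ring folds. The neural network potential OrbMol v2 gave both energies and geometries. Questions before reading on: which way do C1 and H8 point in the chair the path leaves? What form does the ring reach? Does the geometry at N8 change on the way? How deep is the pucker at each point? What does the climb cost, and where does the second minimum land? The chair is the one in which C1 on C3 is axial and H8 on N8 is axial. The path starts from this chair, which need not be the lower one. The ring sets out as a chair and finishes as a boat-like form. The angle sum at N8 moves from about 335° through 341° at the top of the barrier to about 335°. The ring's puckering amplitude is 0.54 Å in the chair, 0.58 Å at the top of the barrier and 0.78 Å in the boat-like form. The zero is the first minimum, in gas-phase electronic energy, except where stated. The path makes a climb of 10.3 kcal/mol in electronic energy to the saddle point and gives 10.2 kcal/mol as the free energy of activation at 298 K (low modes after Grimme). The path started from a single starting conformer. The second minimum sits 5.0 kcal/mol above the first in electronic energy. The boat-like form then faces a return barrier of 5.3 kcal/mol in electronic energy. The potential was fitted to ωB97M-V/def2-TZVPD. In free energy at 298 K, the end minus the start is 5.2 kcal/mol. This is the first leg of a ring inversion; the way on to the other chair was not computed.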